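Which bonds have to be made and broken, between which labelled atoms, in the step `C[CH:1]=[N+:9]=[N-:5].C/[CH:8]=[N:3]/c1ccc(F)cc1>>C[C@H:1]1[N:9]=[N:5][N:3](c2ccc(F)cc2)[C@@H:8]1C`?

As drawn, from left to right, this step is a 1,3-dipolar cycloaddition of a diazo compound to an imine.

Two new bonds have to be made: C1-C8 and N5-N3. No bond breaks outright, but C1-N9 drops to a single bond and C8-N3 drops to a single bond.

The left side holds two molecules. The first, `C[CH:1]=[N+:9]=[N-:5]`, is diazoethane, a diazo compound whose carbon C1 bears a methyl group and a hydrogen. Its chain of atoms runs from C1 through N9, which carries a formal positive charge, to the end nitrogen N5, which carries a formal negative charge. The second, `C/[CH:8]=[N:3]/c1ccc(F)cc1`, is an imine with a methyl group and a hydrogen on C8 and a para-fluorophenyl group on N3; as drawn, the methyl group and the aryl ring stand on opposite sides of C8-N3.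

The right side holds one molecule, `C[C@@H:8]1[C@@H:1](C)[N:9]=[N:5][N:3]1c1ccc(F)cc1`, a triazoline with a five-membered ring of two carbons and three nitrogens. The new bond C1-C8 joins the two methyl-bearing carbons, and the new bond N5-N3 joins the end nitrogen of the diazo unit to the aryl-bearing nitrogen. The product is drawn with formal charges on neither N9 nor N5, and the ring's one double bond lies between these two atoms. C1 and C8 are both drawn as stereocentres.

Throughout this class two molecules become one; each reaction energy is the difference between the separate, relaxed molecules of the two sides: what the product side has, less what the reactant side has; a single level serves throughout, B3LYP-D3(BJ)/def2-SVP in the gas phase, for geometries and harmonic frequencies too; free energies are for ideal gases at 298.15 K, each species at 1 atm.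

This step's reaction energy: -28.6 kcal/mol in electronic energy, -9.6 kcal/mol in free energy; the correction is +19.0 kcal/mol.

Two molecules end as one, so free motion has turned into vibration: the entropy term alone comes to +15.2 kcal/mol; the rest of the correction, +3.8 kcal/mol, is zero-point energy and thermal enthalpy.

Over all 22,021 computed steps in which two molecules become one, whatever their class, none larger than 28 non-hydrogen atoms, the corrections have their median at +18.1 kcal/mol; +16.1 kcal/mol to +19.7 kcal/mol holds four in five; so a step of no known class is estimated by its electronic reaction energy plus 18.1 kcal/mol, with 2.0 kcal/mol as the margin. The margin is too narrow for some kinds of joining, though, whose correction is only about 15 kcal/mol.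

Within the class, over 68 counted steps, the correction has its median at +18.6 kcal/mol; +17.5 kcal/mol to +19.5 kcal/mol holds four of five; this step lies inside that range.

The class's rule gives a further step's reaction energy in free energy as its electronic reaction energy plus 18.6 kcal/mol, give or take 1.1 kcal/mol, that range's farthest reach from its median; the two margins come from how far the corrections scatter; the error of the level itself is in neither.

On this step, by the count of molecules alone, -28.6 kcal/mol plus 18.1 kcal/mol gives -10.5 kcal/mol, 0.9 kcal/mol from the computed -9.6 kcal/mol: inside the count's margin of 2.0 kcal/mol.

The class's rule, worked likewise: -28.6 kcal/mol plus 18.6 kcal/mol gives -10.0 kcal/mol, 0.4 kcal/mol from the computed -9.6 kcal/mol, inside the class's margin of 1.1 kcal/mol; on this step the class's rule is the closer of the two.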